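A: Both reactions share one substrate, `[c:2]1(c(SC)c(nc(NC(C)C)n1)N1CCN(CC1)C)[Cl:7]`. Around its six-membered ring with two nitrogen atoms sit a methylthio group, an isopropylamino group and a methylpiperazinyl group, and neither reaction touches these three. The reacting site is also shared: C2, the ring carbon that bears Cl7. Each step is an attack of an anion on an aromatic carbon that carries a halogen.

B: Then show me the steps as drawn.

A: With the isopropoxide it is `c1(nc(N2CCN(C)CC2)c([c:2]([Cl:7])n1)SC)NC(C)C.CC(C)[O-:4]>>C(C)(C)[O:4][c:2]1nc(nc(c1SC)N1CCN(C)CC1)NC(C)C.[Cl-:7]`. C2-O4 forms and C2-Cl7 breaks. With the phenoxide it is `C1N(CCN(C)C1)c1nc(NC(C)C)n[c:2]([Cl:7])c1SC.c1cc[c:5]([O-:4])cc1>>S(c1c(nc(n[c:2]1[O:4][c:5]1ccccc1)NC(C)C)N1CCN(C)CC1)C.[Cl-:7]`, and the same pair of labels applies: C2-O4 forms and C2-Cl7 breaks.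

B: So what exactly has been changed?

A: The partner alone: `C([O-:4])(C)C` in one reaction, `c1cc[c:5](cc1)[O-:4]` in the other. Each carries its negative charge on O4. In the isopropoxide, O4 is bonded to a carbon with two methyl groups. In the phenoxide, O4 is bonded to C5, a carbon of a benzene ring.

B: That leaves three questions open. How high is each barrier? How far apart are C2 and O4 at each transition state? How long is C2-Cl7 there?

A: Let us take the energies: barriers start from the complex of the two partners, in gas-phase electronic energy. Behind both geometries and energies stands OrbMol v2, a neural network potential.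

B: And the barriers?

A: From the phenoxide member to the isopropoxide member the barrier goes down by 7.1 kcal/mol, from 10.0 kcal/mol to 2.9 kcal/mol. The barrier is counted from one conformer and arrangement of the partners, and a lower one is not ruled out.

B: The partner is what carries O4, so begin at the transition states with C2-O4. What are its lengths?

A: C2-O4 at the transition state of the isopropoxide member, 2.29 Å, is longer than that bond at the transition state of the phenoxide member, 1.88 Å.

B: Now the bond to the chlorine, C2-Cl7.

A: For that bond the optimised structures show C2-Cl7 of length 1.75 Å at the transition state of the isopropoxide member and a C2-Cl7 distance of 1.78 Å at the transition state of the phenoxide member.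

B: What are the products?

A: They are `C1CN(CCN1c1nc(NC(C)C)n[c:2]([O:4]C(C)C)c1SC)C` and `c1(n[c:2](c(SC)c(N2CCN(C)CC2)n1)[O:4][c:5]1ccccc1)NC(C)C`, each beside `[Cl-:7]`. In both, O4 is bonded to C2 and Cl7 has left the ring as chloride.

B: How do the two reactions compare in energy between the two sides?

A: The reaction energy between the two end minima, the products staying together as one complex for the phenoxide member, -30.4 kcal/mol, is higher than that for the isopropoxide member, -55.8 kcal/mol. The potential approximates ωB97M-V in def2-TZVPD. A fit to DFT on like steps lowered the energy of the saddle point by three tenths of a kcal/mol.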